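Put yourself in the forecaster's seat, with nothing but the drawn structures. The forecaster thought at once of a group transfer folded into a fragmentation. Here is what it was looking at: `O=[C:8](O)[NH:6][NH:3][NH:7][NH2:1]>>O=[C:8](O)[NH2:1].[H]/[N:7]=[NH+:3]/[NH-:6]`. The reactant `[NH2:1][NH:7][NH:3][NH:6][C:8](=O)O` is a chain of four nitrogen atoms that ends, at N6, on the carbon of a carboxyl group, C8. At the other end sits the amino nitrogen N1. In the products, N1 is bonded to C8, and the three nitrogen atoms N6, N3 and N7 leave as a fragment of their own, drawn with a positive formal charge on N3 and a negative one on N6.

Which bonds have to change? C8-N1 forms. N6-C8 breaks. N7-N1 breaks. Count the atoms that take part, C8, N6, N3, N7 and N1, and you have a ring of five.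

How did the reasoning go from there? The forecaster pictured the lone pair of N1 pushing into C8. It reasoned that the electrons of the bond from C8 to N6 would be driven out onto N6. It reasoned, mistakenly, that the electrons of the bond between N7 and N1 would stay on N7; in this picture they must leave with N1, while the lone pair of N3 forms the double bond to N7. The forecaster expected the separation of charge in the leaving fragment to cost energy in the absence of any surroundings. It expected three bonds changing at once to add to that cost. It also expected a cost for bending the chain into a ring of five with a carbon atom that would be turning tetrahedral. The forecaster thought that the oxygen atoms on C8 could take up some negative charge, but it thought that nothing would steady the emerging positive nitrogen. From all this the forecaster concluded that the barrier should be high. On the position of the saddle point, the forecaster held that it should look like the products. It expected both breaking bonds to be stretched beyond ordinary single bonds there.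

Now let us see the saddle point itself. The calculation gives lengths of 1.52 Å for C8-N1 and 1.59 Å for N6-C8 and 1.95 Å for N7-N1 at the transition state. For a sense of the distance travelled, keep the starting values beside them: the calculation gives an N6-C8 distance of 1.36 Å at the reactant end of the path and an N7-N1 distance of 1.40 Å. Which motion carries the molecule over the top? The calculation finds a single imaginary frequency of 335i cm-1, and in it N7-N1 makes up 76% of the stretching of the three forming and breaking bonds in the imaginary mode.

How far has each bond come? A word on the yardstick: charges are IAO charges and bond orders are Wiberg bond orders in the IAO basis, at B3LYP-D3(BJ)/def2-SVP. By that yardstick, C8-N1 stands at 67% of its change in bond order at the transition state, and N7-N1 stands at 51% of its change in bond order. For the remaining bond, N6-C8 stands at 36% of its change in bond order. The calculation also finds that on average the three forming and breaking bonds stand at 52% of their change in bond order. What about the two nitrogen-nitrogen bonds that stay in the fragment? The calculation gives an N3-N7 bond order of 1.40 and an N3-N6 bond order of 1.04. As for the course of the path, the path has a single stage.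

You now need energies, and with them a convention: barriers are counted from the minimum at the reactant end of the path; unless something else is named they are given in electronic energy, in the gas phase, at ωB97M-V/def2-TZVP//B3LYP-D3(BJ)/def2-SVP. The climb comes out as a barrier of 50.3 kcal/mol in electronic energy above the minimum at the reactant end of the path at ωB97M-V/def2-TZVP//B3LYP-D3(BJ)/def2-SVP in the gas phase. Does the choice of functional matter for this saddle point? According to the calculation, the same saddle point gives a barrier in electronic energy above the minimum at the reactant end of the path in the gas phase of 49.5 kcal/mol at B3LYP-D3(BJ)/def2-SVP, 52.3 kcal/mol at M06-2X/def2-TZVP and 50.3 kcal/mol at ωB97M-V/def2-TZVP. Across the whole step the calculation gives a reaction energy of -7.0 kcal/mol in electronic energy between the minima at the two ends of the path at ωB97M-V/def2-TZVP//B3LYP-D3(BJ)/def2-SVP in the gas phase.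

That leaves the reckoning, item by item. On the height of the climb, the blind forecast of 52.0 kcal/mol for the barrier in electronic energy above the minimum at the reactant end of the path at ωB97M-V/def2-TZVP//B3LYP-D3(BJ)/def2-SVP in the gas phase came out 1.7 kcal/mol too high, which counts as a hit. On the bond from the carboxyl carbon to the chain, the blind forecast of 2.00 Å for N6-C8 at the transition state came out 0.41 Å too long. On the bond between the two nitrogen atoms at the far end of the chain, the forecast of 1.90 Å for N7-N1 came out 0.05 Å too short, which counts as a hit. And on where the saddle point lies along the way, the blind forecast that the transition state would be late does not hold: this is a central transition state.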